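`COC[N:9]=[N+:1]=[N-:2].C/[CH:8]=[CH:5]\[N+](=O)[O-]>>COC[N:9]1[N:1]=[N:2][C@H:5]([N+](=O)[O-])[C@@H:8]1C`

`C=CC[N:9]=[N+:1]=[N-:2].C/[CH:8]=[CH:5]\[N+](=O)[O-]>>C=CC[N:9]1[N:1]=[N:2][C@@H:5]([N+](=O)[O-])[C@H:8]1C`

Each of the two reactions drawn here, read from left to right, is a 1,3-dipolar cycloaddition of an azide to an alkene.

In both reactions the alkene is the same molecule, a propene chain whose double bond C8-C5 carries a methyl group on C8 and a nitro group on C5, and in both the other partner is an organic azide, a chain of three nitrogens, N9, N1 and N2, attached to carbon through N9. The methoxymethyl member and the allyl member share their bond changes as well. Two new bonds form: N9-C8 joins the substituted end of the azide to the methyl-bearing carbon, and N2-C5 joins the terminal nitrogen to the nitro-bearing carbon. No bond is drawn as breaking, and C8-C5 and N9-N1 each drop to a single bond. The one group that is changed is the substituent on N9. In the methoxymethyl member it is a methylene linked through oxygen to a methyl group; in the allyl member it is a methylene linked to a carbon-carbon double bond, which is carried through untouched. This group sits directly on N9, an atom that gains a bond. Each product is a five-membered triazoline ring of N9, N1, N2, C5 and C8, with a double bond between N1 and N2, the nitro group on C5, the methyl group on C8 and the varied group on N9.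

A barrier means, for both members, the height above the separated molecules; every barrier below is an electronic energy at B3LYP-D3(BJ)/def2-SVP; gaps of 1.0 kcal/mol or less are left uncalled; each structure is the one optimised in the gas phase, and the solvent model is laid on it by a single point.

For the methoxymethyl member the barrier in the gas phase is 10.3 kcal/mol, for the allyl member it is 9.5 kcal/mol, a gap of 0.8 kcal/mol: too close to call.

In a conductor-like polarizable continuum model of acetonitrile one finds a barrier of 11.5 kcal/mol for the methoxymethyl member and of 10.3 kcal/mol for the allyl member; between the two lies a gap of 1.2 kcal/mol, the allyl member being the lower.

With the change of medium the methoxymethyl member's barrier moves by +1.2 kcal/mol and the allyl member's by +0.8 kcal/mol: the gap (the allyl member's barrier less the methoxymethyl member's) goes from -0.8 kcal/mol to -1.2 kcal/mol and so moves by 0.4 kcal/mol.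

With 490 pairs of 505 reactions of this class counted, the median size of a barrier's move is 1.4 kcal/mol, that of a gap's move 0.5 kcal/mol; 1.1 kcal/mol or less holds for eight of ten gaps; where the gap is called in the gas phase, in 278 pairs, the order holds in the conductor-like model of acetonitrile in 228, turns in none and is too close to call in 50; this pair is one of those counted.

Where a further pair of the class comes in, the gap in the gas phase stands for the gap in the conductor-like model of acetonitrile, give or take 1.1 kcal/mol in eight cases of ten; a single barrier is another matter: its median move, 1.4 kcal/mol, is at least twice the gap's, 0.5 kcal/mol; these numbers are on the change of medium alone, not on how true the continuum model is.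

With 0.4 kcal/mol, the move of this pair's gap lies within the 1.1 kcal/mol that eight of ten keep; and an order that cannot be called in the gas phase is called in the conductor-like model of acetonitrile: the lower barrier is the allyl member's.

How often such an estimate holds was counted on some computed cases of the class; for further cases it may hold less often.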